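Around the reacting atoms of `C[N+:8](C)([C@@H:1](C(=O)C(F)(F)F)[CH3:6])[O-:2]>>O=C(C(F)(F)F)[CH:1]=[CH2:6].C[N:8](C)[OH:2]`, the left side shows one molecule in which C1 carries four different groups: a hydrogen, the methyl carbon C6, a carbonyl group bearing a trifluoromethyl group, and the nitrogen N8. As drawn, from left to right, this step is a Cope elimination. N8 holds two methyl groups besides C1 and is bonded to O2. As drawn, N8 has a formal plus charge and O2 a formal minus charge, and the reactant is an amine oxide. One of the three hydrogens on C6 is named H6. The right side shows two neutral molecules. One is a vinyl ketone: C1 and C6 are the two carbons of its alkene, with C6 as the methylene end and the carbonyl group on C1. The other is dimethylhydroxylamine, in which N8 is bonded to O2 and O2 is bonded to the former H6. The new bond is H6-O2. H6 passes from C6 to O2, so H6-C6 breaks. C1-N8 breaks as well. C6-C1 rises to a double bond. The stereocentre at C1 is gone on the right. One set of geometries, optimised at B3LYP-D3(BJ)/def2-SVP, serves both levels; by reaction energy is meant the difference between the separate, relaxed molecules of the two sides; the comparison is of electronic energies in the gas phase. This step's reaction energy is 6.1 kcal/mol at M06-2X/def2-TZVP and 7.2 kcal/mol at ωB97M-V/def2-TZVP, a shift of +1.1 kcal/mol. Over 61 counted steps of this class, the same change of level shifts the reaction energy by -0.4 kcal/mol in the median, by -0.8 kcal/mol to 0.0 kcal/mol in eight of ten; among those counted, this step lies over that span. With a further step of this class in hand, the estimate of the reaction energy at ωB97M-V/def2-TZVP is the value at M06-2X/def2-TZVP less 0.4 kcal/mol, give or take 0.4 kcal/mol, that span's farthest reach from its median; such a margin covers the move from one level to the other and says nothing of the error left at the second. This step by the rule: 6.1 kcal/mol less 0.4 kcal/mol comes to 5.7 kcal/mol, against 7.2 kcal/mol at ωB97M-V/def2-TZVP, 1.5 kcal/mol away, outside the margin.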